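`C[OH:2].N#[C:3][C:6](N)=O`

Study notes on one exchange step. O2 is the oxygen of a hydroxyl group, with a methyl group on it and H2 as its hydrogen. C3 is the cyano carbon, triple-bonded to nitrogen and joined to C6. C6 carries a carbonyl oxygen and an amino group. The reaction as drawn: `C[OH:2].N#[C:3][C:6](N)=O>>C[O:2][C:3]#N.N[CH:6]=O`. Two bonds form, H2-C6 and O2-C3, and two break, O2-H2 and C6-C3. At the transition state the reacting atoms O2, H2, C6 and C3 form a ring of four atoms.

What would one expect from these structures? The forecaster reasoned that the oxygen of the alcohol should act as a nucleophile and that C3 would be electrophilic with the carbonyl group next to it. It reasoned that O2 should attack C3 at the outset. That attack was expected to weaken C6-C3 and to leave negative character on C6. The forecaster argued that C6 would accept H2 only once that character had appeared. The forecaster expected H2 to travel as a proton from O2. Hydrogen transfer to carbon should be the sluggish part, so C6-C3 should change before H2-C6. The forecaster concluded that the motion would run in two stages through the single saddle. With the hydrogen transfer trailing, the transition state should be late. The forecaster judged a four-membered arrangement of this kind strongly disfavoured for a neutral closed-shell molecule.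

Now the path. What follows is electronic energy at B3LYP-D3(BJ)/def2-SVP in the gas phase wherever nothing else is named, with each barrier counted from the complex of the two partners. Bond orders are Wiberg bond orders in the IAO basis. Look at O2-C3 and H2-C6 here: at 2% of the stretch of the path in which the bonds change the electronic energy at B3LYP-D3(BJ)/def2-SVP in the gas phase is 27.7 kcal/mol above the complex of the two partners, with H2-C6 at 2.31 Å (bond order 0.01), O2-C3 at 1.87 Å (0.21), O2-H2 at 0.98 Å (0.85), C6-C3 at 1.55 Å (0.92).

Where does the transition state lie? The transition state lies at 57% of the stretch of the path in which the bonds change. The blind forecast that the transition state would be late does not hold: judged by how far the bond changes have come at the transition state, 52% on average (under 40% early, over 60% late), the transition state is central; the per cent of the stretch says where it lies on the way, which is another measure. At the transition state, H2-C6 is less advanced than O2-C3. At the transition state, C6-C3 is further along than H2-C6.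

How high is it? The calculation gives a barrier in electronic energy above the complex of the two partners at ωB97M-V/def2-TZVP//B3LYP-D3(BJ)/def2-SVP in the gas phase that comes to 98.1 kcal/mol. Beside it stands a barrier in electronic energy above the complex of the two partners at B3LYP-D3(BJ)/def2-SVP in the gas phase that comes to 93.7 kcal/mol. The blind forecast of 48.0 kcal/mol for the barrier in electronic energy above the complex of the two partners at B3LYP-D3(BJ)/def2-SVP in the gas phase was 45.7 kcal/mol too low.

As for C6-C3 and H2-C6, the blind forecast that C6-C3 would change before H2-C6 along the path has the calculation leaning in its favour: C6-C3 is ahead at the transition state, though it does not lead by enough on every measure for a firm call. The forecast that the path would run in two stages does not hold: along the path the bonds change in one stage.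

Then O2-H2 and C6-C3 are the bonds to watch: at 74% of the stretch of the path in which the bonds change the electronic energy at B3LYP-D3(BJ)/def2-SVP in the gas phase is 68.5 kcal/mol above the complex of the two partners, with H2-C6 at 1.11 Å (bond order 0.75), O2-C3 at 1.39 Å (1.02), O2-H2 at 1.60 Å (0.07), C6-C3 at 2.00 Å (0.19). The point at 74% of that stretch is not the path's end: its energy stands 67.0 kcal/mol above the minimum at the product end of the path. The step has a reaction energy in electronic energy between the minima at the two ends of the path at B3LYP-D3(BJ)/def2-SVP in the gas phase that comes to 1.5 kcal/mol.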